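Take `FC(F)(F)[C:1](C(F)(F)F)=[O+:5][O-:9].C[OH:2]>>C[O:2][C:1](C(F)(F)F)(C(F)(F)F)[O:5][OH:9]` and look at what sits on the reacting atoms. The step drawn here, read from left to right, is an addition of the O-H bond of a single water or alcohol molecule across a carbonyl oxide, computed in the gas phase. What do you have on the left? One molecule is the carbonyl oxide: C1 bears two trifluoromethyl groups and a double bond to O5, O5 carries a formal positive charge, and the terminal oxygen O9 carries a formal negative charge. The other molecule is methanol, where O2 bears a methyl group and H2. What do you have on the right? You have a single neutral molecule, a hydroperoxide, in which C1 has four neighbours: O2, O5 and the two trifluoromethyl carbons. O5 links C1 to O9, and O9 ends in H2. Which bonds are new? C1-O2 forms between the methanol oxygen and the carbon of the carbonyl oxide, and O9-H2 forms at the terminal oxygen. Which bond is gone? O2-H2 breaks, as H2 passes from O2 to O9. What becomes of the double bond? C1-O5 drops to a single bond, and the two formal charges are gone. The methyl group on O2 makes the new substituent on C1 a methoxy group. The geometries come from B3LYP-D3(BJ)/def2-SVP and stay the same at both levels; each reaction energy is taken between the separate, relaxed molecules of the two sides; the comparison is of electronic energies in the gas phase. This step's reaction energy is -60.3 kcal/mol at B3LYP-D3(BJ)/def2-SVP and -52.6 kcal/mol at B3LYP-D3(BJ)/def2-TZVP; that is a shift of +7.7 kcal/mol. For this class (95 counted steps), the shift has its median at +8.8 kcal/mol; +6.6 kcal/mol to +10.3 kcal/mol holds eight of ten; this step, one of those counted, lies inside that span. On a further step of the class, add 8.8 kcal/mol to the value at B3LYP-D3(BJ)/def2-SVP, and the result estimates that step's reaction energy at B3LYP-D3(BJ)/def2-TZVP, with a margin of 2.2 kcal/mol (how far that span reaches from its median); it is the shift's spread that the margin measures: how near either level comes to the true value is another matter. For this step the rule yields -60.3 kcal/mol plus 8.8 kcal/mol, that is -51.5 kcal/mol, where B3LYP-D3(BJ)/def2-TZVP gives -52.6 kcal/mol, 1.1 kcal/mol away, inside the margin. On the same geometries the more reliable ωB97M-V/def2-TZVP gives this step a reaction energy of -62.8 kcal/mol.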